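`Clc1cccc(/[CH:1]=[S+:4]/[O-:8])c1.C[C:3]#[C:2]C=O`

This case can be opened from the drawing alone. In the sulfine, C1 carries one hydrogen and a phenyl ring with chlorine in the meta position. C1 is doubly bonded to S4, which is drawn with a plus sign, and S4 is singly bonded to O8, which is drawn with a minus sign. C1 and O8 are thus the two outer atoms of a three-atom chain, with S4 between them. In the alkyne, C3 carries a methyl group and C2 carries an aldehyde group, and the triple bond joins C3 to C2. The reaction as drawn is `Clc1cccc(/[CH:1]=[S+:4]/[O-:8])c1.C[C:3]#[C:2]C=O>>C[C:3]1=[C:2](C=O)[O:8][S:4][C@H:1]1c1cccc(Cl)c1`.

As drawn, from left to right, this step is a 1,3-dipolar cycloaddition of a sulfine (a thiocarbonyl oxide) to an alkyne.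

Two bonds form, C1-C3 and O8-C2. C1-S4 drops to a single bond. C3-C2 is drawn triple on the left and double on the right. In the product, the atoms C1, C3, C2, O8 and S4 make up a five-membered ring, with S4 bonded to O8 and to C1. The methyl group stays on C3, the aldehyde group stays on C2, and the chlorinated phenyl ring stays on C1, which now carries four different groups and is drawn as one stereocentre.

Energies lie beyond the drawing, and a convention comes with them: barriers are counted from the complex of the two partners; unless something else is named they are given in electronic energy, in the gas phase, at B3LYP-D3(BJ)/def2-SVP. Charges are IAO charges and bond orders are Wiberg bond orders in the IAO basis.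

Where does the transition state lie? The transition state lies at 37% of the stretch of the path in which the bonds change. For the atoms C1, C3, O8 and C2, the calculation finds that at 37% of the stretch of the path in which the bonds change the electronic energy at B3LYP-D3(BJ)/def2-SVP in the gas phase is 15.7 kcal/mol above the complex of the two partners, with C1-C3 at 2.15 Å (bond order 0.37), O8-C2 at 2.19 Å (0.26).

How high is the climb? The calculation gives a barrier of 15.7 kcal/mol in electronic energy above the complex of the two partners at B3LYP-D3(BJ)/def2-SVP in the gas phase. Beside it stands a barrier of 22.9 kcal/mol in electronic energy above the complex of the two partners at ωB97M-V/def2-TZVP//B3LYP-D3(BJ)/def2-SVP in the gas phase.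

How far have the two forming bonds come at that point? The two forming bonds have made 31% of their change in bond order at the transition state, on average: by that measure (under 40% early, over 60% late) it is early; where it lies on the way, in per cent of the stretch, is another measure. The path runs in one stage.

Turning again to C1-C3 and O8-C2, the calculation has it that at 97% of the stretch of the path in which the bonds change the electronic energy at B3LYP-D3(BJ)/def2-SVP in the gas phase is 31.7 kcal/mol below the complex of the two partners, with C1-C3 at 1.57 Å (bond order 0.95), O8-C2 at 1.42 Å (0.97). The point at 97% of that stretch is not the path's end: its energy stands 23.8 kcal/mol above the minimum at the product end of the path. For this step the calculation arrives at a reaction energy in electronic energy between the minima at the two ends of the path at B3LYP-D3(BJ)/def2-SVP in the gas phase that comes to -55.5 kcal/mol. Oxidised sulfur needs a larger basis than def2-SVP. On the same geometries the more reliable ωB97M-V/def2-TZVP gives this step a reaction energy of -47.8 kcal/mol.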